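Forecast first. On seeing `C[C@H:7]1[O:4][CH2:9][C@H:1]2C[C@H:8]21` next to `C/[CH:7]=[CH:8]\C[CH2:1][CH:9]=[O:4]`, the forecaster pictured a single cyclic reshuffle of six electrons. It reasoned that the three-membered ring plays the part an alkene has in a retro-ene cleavage. The forecaster thought that opening the small ring would push the step along, and it reasoned that the barrier should drop below that of an ordinary ether fragmentation. Against this the forecaster judged H9 to be a poor hydrogen to hand over, so it expected the hydrogen transfer to be the demanding part. Weighing the two, the forecaster expected a barrier set by that balance. It also expected a central transition state, with C1-C8 stretched but not gone and C7-O4 stretched somewhat less.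

Now my own reading of the drawn structures, with labels: `C[C@H:7]1[O:4][CH2:9][C@H:1]2C[C@H:8]21>>C/[CH:7]=[CH:8]\C[CH2:1][CH:9]=[O:4]`. The reactant is a five-membered ether ring fused to a cyclopropane. C7 carries the methyl group and is bonded to O4 and to C8. C9 sits between O4 and C1 and carries H9. C1 and C8 are the two fusion carbons. Going to the product, C9-H9 breaks and C1-H9 forms, so the hydrogen changes to the neighbouring carbon. C7-O4 breaks, which opens the ether ring. C1-C8 breaks, which opens the cyclopropane. O4-C9 rises to a double bond, giving the aldehyde, and C7-C8 rises to a double bond, giving the alkene. The product is one open chain. The reacting atoms at the saddle point make a ring of six.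

The data set of Grambow, Pattanaik and Green gives the saddle point and the energies at ωB97X-D3/def2-TZVP: electronic energies in the gas phase, each side as the set optimised it. Ours, at B3LYP-D3(BJ)/def2-SVP on the set's geometries, are the bond orders (Wiberg, IAO basis), the IAO charges and any energy named at that level. The set checked that the motion of the imaginary mode fits the bonds that change, and it reports no path followed down from the saddle point.

Geometry to begin with. The reactant has C7-O4 at 1.42 Å in the reactant and C1-C8 at 1.50 Å. The calculation gives, for the four forming and breaking bonds, C1-H9 at 1.77 Å and C9-H9 at 1.18 Å and C7-O4 at 2.56 Å and C1-C8 at 1.93 Å at the transition state. On the hydrogen's two contacts: C1-H9 at the transition state, 1.77 Å, is longer than C9-H9, 1.18 Å.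

Next question: how far has each bond come in bond order? For the heavy-atom bonds: C7-O4 has made 80% of its change in bond order at the transition state, and C1-C8 has made 62% of its change in bond order. For the bonds to hydrogen: C9-H9 has made 27% of its change in bond order, and C1-H9 has made 17% of its change in bond order. Comparing the two ring openings: at the transition state, C1-C8 is less advanced than C7-O4. Comparing the cyclopropane bond with the old bond to hydrogen: at the transition state, C9-H9 is less advanced than C1-C8. Over all four: on average the four forming and breaking bonds stand at 46% of their change in bond order at the transition state. The calculation also gives a synchronicity of 0.65 at the transition state.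

The two bonds that gain order show a bond order of 1.30 for O4-C9 at the transition state and a bond order of 1.59 for C7-C8.

Charges, worth noting for the oxygen: the calculation gives -0.41 e on O4 in the reactant and -0.60 e on O4 at the transition state. For C7 it gives 0.11 e on C7 in the reactant and -0.04 e on C7 at the transition state.

Energies. The calculation gives a barrier above the reactant that comes to 77.4 kcal/mol. For the step as a whole it gives a reaction energy of -1.8 kcal/mol. For the way back it gives a reverse barrier above the product that comes to 79.2 kcal/mol. A second look at the climb gives a barrier above the reactant at B3LYP-D3(BJ)/def2-SVP//ωB97X-D3/def2-TZVP that comes to 69.7 kcal/mol.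

Verdicts, item by item. On the position of the saddle point: the blind forecast that the transition state would be central holds: the transition state is central. On the ether bond: the blind forecast of 2.02 Å for C7-O4 at the transition state came out 0.54 Å too short. On the cyclopropane bond: the forecast of 2.15 Å for C1-C8 came out 0.22 Å too long. On the height: the blind forecast of 42.0 kcal/mol for the barrier came out 35.4 kcal/mol too low.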